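`C1CC([n:4]2[n:9][n:8][cH:2][n:3]2)C1`

How can one and the same saddle point carry several barriers, and which one do I quote for this ring?

Start with the drawing, before any energy. The molecule has a five-membered ring of four nitrogens and one carbon, and a cyclobutyl group hangs from that ring. The cyclobutyl group sits on N4, and a single hydrogen sits on C2. Both of these ring atoms are bonded to N3, while N9 is the neighbour of N4 and N8 is the neighbour of C2. The reaction as drawn is `C1CC([n:4]2[n:9][n:8][cH:2][n:3]2)C1>>C1CC([N-:4][N+:3]#[CH:2])C1.[N:8]#[N:9]`. Two bonds break, C2-N8 and N4-N9, and N8 and N9 leave as dinitrogen. The step drawn here, read from left to right, is a loss of dinitrogen from a 2-substituted tetrazole to a nitrile imine.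

So what is open? How high does the saddle point stand above the reactant? How far does that height move when the kind of energy changes, when the method changes, and when a solvent model enters?

Unless something else is named, barriers are counted from the reactant at its lowest located minimum and given in electronic energy, in the gas phase, at ωB97M-V/def2-TZVP//B3LYP-D3(BJ)/def2-SVP. On that footing, this step has a 53.0 kcal/mol barrier at ωB97M-V/def2-TZVP//B3LYP-D3(BJ)/def2-SVP in the gas phase, in electronic energy, above the reactant at its lowest located minimum.

Now keep the saddle point and change the kind of energy. The next entry is a 48.7 kcal/mol barrier at ωB97M-V/def2-TZVP//B3LYP-D3(BJ)/def2-SVP in the gas phase, in electronic energy with zero-point energy, above the reactant at its lowest located minimum. The enthalpy entry is a 49.5 kcal/mol barrier at ωB97M-V/def2-TZVP//B3LYP-D3(BJ)/def2-SVP in the gas phase, in enthalpy, above the reactant at its lowest located minimum.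

The free energy of activation is the difference in Gibbs free energy between the saddle point and the reactant, the quantity that enters the rate in transition state theory. The step has a 47.7 kcal/mol barrier at ωB97M-V/def2-TZVP//B3LYP-D3(BJ)/def2-SVP in the gas phase, in free energy (harmonic, 1 atm), above the reactant at its lowest located minimum. With the other standard state, the entry is a 47.7 kcal/mol barrier at ωB97M-V/def2-TZVP//B3LYP-D3(BJ)/def2-SVP in the gas phase, in free energy (harmonic, 1 M), above the reactant at its lowest located minimum. Treating the low modes differently brings us to a 48.0 kcal/mol barrier at ωB97M-V/def2-TZVP//B3LYP-D3(BJ)/def2-SVP in the gas phase, in free energy (low modes after Grimme, 1 atm), above the reactant at its lowest located minimum. The same treatment with the other standard state gives a 48.0 kcal/mol barrier at ωB97M-V/def2-TZVP//B3LYP-D3(BJ)/def2-SVP in the gas phase, in free energy (low modes after Grimme, 1 M), above the reactant at its lowest located minimum.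

What happens when the method changes and the structures stay? Level after level on the same structures (the saddle point and the minima on both sides, from B3LYP-D3(BJ)/def2-SVP), the barrier in electronic energy above the reactant at its lowest located minimum in the gas phase reads 46.0 kcal/mol at B3LYP-D3(BJ)/def2-SVP, 52.4 kcal/mol at M06-2X/def2-TZVP, 53.1 kcal/mol at ωB97X-D/6-311+G(d,p) and 53.0 kcal/mol at ωB97M-V/def2-TZVP. Set against the level of the geometries, going from B3LYP-D3(BJ)/def2-SVP to M06-2X/def2-TZVP//B3LYP-D3(BJ)/def2-SVP, in electronic energy in the gas phase, raises the barrier, counted from the reactant at its lowest located minimum, by 6.4 kcal/mol. Likewise, going from B3LYP-D3(BJ)/def2-SVP to ωB97X-D/6-311+G(d,p)//B3LYP-D3(BJ)/def2-SVP, in electronic energy in the gas phase, raises the barrier, counted from the reactant at its lowest located minimum, by 7.1 kcal/mol.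

The solvent models come last. For toluene, the barrier, counted from the reactant at its lowest located minimum, rises by 1.6 kcal/mol on the way from the gas phase into a conductor-like polarizable continuum model of toluene, at B3LYP-D3(BJ)/def2-SVP, in electronic energy, and the barrier, counted from the reactant at its lowest located minimum, rises by 3.2 kcal/mol on the way from the gas phase into the SMD (solvation model based on density) continuum model of toluene, at B3LYP-D3(BJ)/def2-SVP, in electronic energy. For acetonitrile, the barrier, counted from the reactant at its lowest located minimum, rises by 2.8 kcal/mol on the way from the gas phase into a conductor-like polarizable continuum model of acetonitrile, at B3LYP-D3(BJ)/def2-SVP, in electronic energy, and the barrier, counted from the reactant at its lowest located minimum, rises by 4.5 kcal/mol on the way from the gas phase into the SMD (solvation model based on density) continuum model of acetonitrile, at B3LYP-D3(BJ)/def2-SVP, in electronic energy.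

Where does the step lead, once the dinitrogen has gone? The step has a reaction energy of 24.3 kcal/mol at B3LYP-D3(BJ)/def2-SVP in the gas phase, in electronic energy, between the minima at the two ends of the path. It also has a reaction energy of 25.4 kcal/mol at ωB97M-V/def2-TZVP//B3LYP-D3(BJ)/def2-SVP in the gas phase, in electronic energy, between the minima at the two ends of the path.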